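How far along its path does the saddle point of the step `C[C:9]#[N+:6][N-:1]/[C:2](C)=[N:5]/c1ccc(Cl)cc1>>C[c:9]1[n:6][n:1][c:2](C)[n:5]1-c1ccc(Cl)cc1` lie, and where does that place the step among others of its class?

Start with the groups on and next to the reacting atoms. C9 carries a methyl group and is drawn with a triple bond to N6. N6 bears the formal positive charge and has no substituent of its own; its two neighbours are C9 and N1. N1 bears the formal negative charge, likewise has no substituent, and links N6 to C2. C2 carries another methyl group and is drawn with a double bond to N5. N5 carries a para-chlorophenyl group. The reactant is thus an open chain running C9, N6, N1, C2, N5, with a methyl group on C9, a methyl group on C2 and the para-chlorophenyl group on N5. C9 and N5 stand at the two ends of that chain.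

As drawn, from left to right, this step is a ring closure of an N-imidoyl nitrile imine to a 4H-1,2,4-triazole.

As drawn, one bond forms: C9-N5 joins the two ends of the chain, a carbon that bears a methyl group to a nitrogen that bears the para-chlorophenyl group. No bond breaks, as every pair of atoms bonded in the reactant is still bonded in the product. The drawn bond orders shift along the chain. C2-N5 drops to a single bond. N1-C2 rises to a double bond. C9-N6, drawn triple in the reactant, is drawn double in the product when the ring is written with alternating bonds. The formal charges on N6 and N1 are gone, and the product is drawn neutral at every atom. The product has a five-membered ring with three nitrogens and two carbons. The substituents remain on the atoms that held them in the reactant, and N5 now has C9 and C2 as its ring neighbours, each with its methyl group, while the para-chlorophenyl group stands on N5 itself.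

At B3LYP-D3(BJ)/def2-SVP in the gas phase: electronic energies, counted from the minimum at the reactant end of the path; a bond's progress is the share made of its change in Wiberg bond order between the path's two ends. This step's barrier is 5.2 kcal/mol and its reaction energy -50.8 kcal/mol. The saddle point in numbers: C9-N5 2.47 Å (bond order 0.17). The forming bond has come 11% of its way at the saddle point; the 39 steps of its class computed alike show a median of 11%, eight of ten between 10% and 12%: this step lies at that median. Cut in two at their median reaction energy, -50.8 kcal/mol, these steps stand so: the more downhill half has its saddle points at a median of 11%, the other half at 11%: within a point of each other: in this class the two halves do not part; this step is of the more downhill half. The 167 classes computed alike, cut in three by their median reaction energies: in the most downhill third (-107.9 kcal/mol to -35.0 kcal/mol) the classes' saddle points lie at a median of 26%, in the middle third at 39%, in the third at the uphill end (-7.8 kcal/mol to +38.4 kcal/mol) at 51%; this step's class, at -50.8 kcal/mol, is of the first third; for related steps textbooks know this direction, the more downhill the earlier the saddle point, as the Hammond postulate. A next step of this step's class has one point to allow for around the class's median: eight of ten or more of its steps keep within that. On the same geometries the more reliable ωB97M-V/def2-TZVP gives this step a reaction energy of -58.0 kcal/mol. At ωB97M-V/def2-TZVP the median reaction energy for this step's class would be about -59 kcal/mol in place of -50.8 kcal/mol.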